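Question: for the fragmentation `[H]/[N:3]=[C:9](/NN)O[CH2:6][CH2:2][CH3:5]>>NN[C:9]1([NH2:3])O[CH2:6]1.[CH2:5]=[CH2:2]`, how high is the barrier, how long are the two bonds to the moving hydrogen at the saddle point, and where on the path does that saddle point lie?

The forecaster thought at once of a hydrogen transfer coupled to a fragmentation, with every bonding change packed into the same step. As drawn, the reactant `[H]/[N:3]=[C:9](/NN)O[CH2:6][CH2:2][CH3:5]` carries a propyl chain on oxygen. H5 sits on the terminal carbon C5, and N3 is the doubly bonded nitrogen on C9. C5-H5 breaks and N3-H5 forms. C6-C2 breaks, which sets C2 and C5 free as `C=C`. C6 stays on the oxygen, and C6-C9 forms, so a ring of three atoms closes in `NNC1(N)CO1`.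

The forecaster reasoned that the hydrogen would have to leave an unactivated methyl carbon. It reasoned that the carbon-carbon bond to be cut is a plain saturated one, and mistakenly saw nothing that would stabilise the fragments, though the oxygen on C6 can stabilise radical or cationic character at that carbon. The forecaster argued that the small ring would be costly to build and that C9 would have to give up its double-bond character toward nitrogen. The amino and hydrazinyl groups on C9 were expected to help, but the forecaster judged that they could not make up for these costs. The forecaster concluded that the barrier should lie above what pericyclic steps usually ask for. The forecaster inferred that a step with such demands should have a late transition state. The hydrogen was expected to stand closer to nitrogen than to carbon there, with the bond to C5 stretched and the bond to N3 close to complete.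

Now the calculation, beginning with the geometry. In the optimised saddle point the reacting atoms form a ring of six atoms, and it has a single imaginary frequency of 802i cm-1. The bond that receives the hydrogen comes out as N3-H5 measuring 1.15 Å at the transition state, against N3-H5 measuring 1.02 Å at the product end of the path. The blind forecast of 1.22 Å for N3-H5 at the transition state is 0.07 Å longer than the calculated value and counts as a hit. The bond that gives the hydrogen up starts as C5-H5 measuring 1.10 Å at the reactant end of the path, and the saddle point shows C5-H5 measuring 1.61 Å at the transition state. On this second length, the forecast of 1.42 Å for C5-H5 is 0.19 Å shorter than the calculated value. The carbon skeleton at the same point has C6-C2 measuring 2.18 Å and C6-C9 measuring 1.96 Å.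

For the energies a convention is needed: energies are given in electronic energy at ωB97M-V/def2-TZVP//B3LYP-D3(BJ)/def2-SVP in the gas phase, unless something else is named, and a barrier is counted from the minimum at the reactant end of the path. The climb from the reactant is a barrier in electronic energy above the minimum at the reactant end of the path at ωB97M-V/def2-TZVP//B3LYP-D3(BJ)/def2-SVP in the gas phase that comes to 97.1 kcal/mol. As to its height, the blind forecast of 72.0 kcal/mol for the barrier in electronic energy above the minimum at the reactant end of the path at ωB97M-V/def2-TZVP//B3LYP-D3(BJ)/def2-SVP in the gas phase lies 25.1 kcal/mol under the calculated value.

What remains is the place of the saddle point on the path. Here the charges are IAO charges and the bond orders are of Wiberg's kind, in the IAO basis, at B3LYP-D3(BJ)/def2-SVP. For the two bonds to hydrogen, C5-H5 has made 73% of its change in bond order at the transition state, and N3-H5 has made 69% of its change in bond order. In the skeleton, C6-C2 has made 55% of its change in bond order, while C6-C9 has made 32% of its change in bond order. On average the four forming and breaking bonds stand at 57% of their change in bond order. The blind forecast that the transition state would be late does not hold: the saddle point is central.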